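In the structures as drawn, `N#CC[N:1]=[N+:7]=[N-:6].C[C:3]1=[CH:5]C1>>C[C@:3]12C[C@H:5]1[N:1](CC#N)[N:7]=[N:6]2`, N1 of the azide carries a cyanomethyl group, a methylene carbon bearing a cyano group, C3 of the alkene carries a methyl group, and C5 carries a hydrogen. The step drawn here, read from left to right, is a 1,3-dipolar cycloaddition of an azide to an alkene. The azide is a chain of three nitrogens, N1, N7 and N6, drawn with a formal positive charge on N7 and a formal negative charge on N6. The alkene is a cyclopropene: C3 and C5 share the double bond, and an unlabelled methylene carbon completes the three-membered ring. N1-C5 forms between the substituted nitrogen and the carbon bearing the hydrogen. N6-C3 forms between the terminal nitrogen and the carbon bearing the methyl group. N1-N7 drops to a single bond, and C5-C3 drops to a single bond. The product is drawn with no formal charges. Its five-membered ring contains N1, N7, N6, C3 and C5, and shares the C5-C3 bond with the three-membered ring. The structures are the gas-phase ones throughout, and a solvent model is laid on them in single-point calculations; each barrier stands above the separated molecules; every barrier here is an electronic energy at B3LYP-D3(BJ)/def2-SVP. From a conductor-like polarizable continuum model of acetonitrile to the SMD (solvation model based on density) continuum model of acetonitrile this step's barrier goes from 10.7 kcal/mol to 10.0 kcal/mol, and the shift is -0.7 kcal/mol. Looking at all 647 counted steps of this class, the median of the shifts is -1.4 kcal/mol, and -1.7 kcal/mol to -1.0 kcal/mol is the span of eight in ten; this step is one of the counted; it lies above that span. Where a further step of this class comes in, to get the barrier in the SMD model of acetonitrile, take 1.4 kcal/mol off the one in the conductor-like model of acetonitrile; the margin that goes with the estimate is 0.4 kcal/mol, the farthest that the span runs from its median; the margin tells how well the one model's barrier can stand in for the other's, nothing on either model's accuracy. For the step at hand, 10.7 kcal/mol less 1.4 kcal/mol gives 9.3 kcal/mol; the barrier computed in the SMD model of acetonitrile is 10.0 kcal/mol; the gap, 0.7 kcal/mol, lies outside the margin; with nothing taken off the gap would be the same, 0.7 kcal/mol.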